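`[CH2:9]=[O+:4][O-:6].C[C:1](C(F)(F)F)=[CH2:7]`

Two new bonds have to be made, C9-C1 and O6-C7, in the step `[CH2:9]=[O+:4][O-:6].C[C:1](C(F)(F)F)=[CH2:7]>>C[C@:1]1(C(F)(F)F)[CH2:9][O:4][O:6][CH2:7]1`. C9-O4 drops to a single bond, and C1-C7 drops to a single bond as well. As drawn, no bond breaks outright.

The structures say which atoms meet. In the carbonyl oxide `[CH2:9]=[O+:4][O-:6]`, the methylene carbon C9 is double-bonded to the middle oxygen O4, which carries the formal positive charge, and the terminal oxygen O6 carries the formal negative charge. In the alkene `C[C:1](C(F)(F)F)=[CH2:7]`, C1 bears a methyl group and a trifluoromethyl group, and C7 is the methylene end. Each end of the chain C9, O4, O6 meets one carbon of the alkene: C9 goes to the substituted carbon C1, and O6 goes to the methylene end C7. The product `C[C@:1]1(C(F)(F)F)[CH2:9][O:4][O:6][CH2:7]1` is a five-membered ring. Its ring atoms run C1, C9, O4, O6, C7 and back to C1, with O4 and O6 still bonded to each other. The methyl group and the trifluoromethyl group both stay on C1, and neither of them takes part in a bond change. The link from C9 to O4 and the link from C1 to C7 both remain in the ring, each of them single.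

As drawn, from left to right, this step is a 1,3-dipolar cycloaddition of a carbonyl oxide to an alkene.

Two conventions hold for all that comes next. The level is B3LYP-D3(BJ)/def2-SVP in the gas phase and the energies are given in electronic energy, unless something else is named; a barrier is counted from the complex of the two partners. The charges are IAO charges and the bond orders are of Wiberg's kind, in the IAO basis.

Look at the atoms that the ring needs, C9 with C1 and O6 with C7, and note that at 2% of the stretch of the path in which the bonds change the electronic energy at B3LYP-D3(BJ)/def2-SVP in the gas phase is 0.8 kcal/mol above the complex of the two partners, with C9-C1 at 2.77 Å (bond order 0.08), O6-C7 at 2.53 Å (0.10).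

Where does the transition state lie? The transition state lies at 28% of the stretch of the path in which the bonds change. In the calculation the climb to it is a 1.6 kcal/mol barrier in electronic energy above the complex of the two partners at B3LYP-D3(BJ)/def2-SVP in the gas phase. Beside it stands a 3.3 kcal/mol barrier in electronic energy above the complex of the two partners at ωB97M-V/def2-TZVP//B3LYP-D3(BJ)/def2-SVP in the gas phase.

How far have the bond changes come at that saddle point? Judged by how far the bond changes have come at the transition state, 18% on average (under 40% early, over 60% late), the transition state is early; the per cent of the stretch says where it lies on the way, which is another measure.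

And which of the new bonds, C9-C1 or O6-C7, has come further at the transition state? O6-C7 and C9-C1 are about equally far along at the transition state.

Do C9-C1 and O6-C7 change together, or one after the other? Along the path O6-C7 and C9-C1 change together. C9-C1 reaches half of its change at 55% of the stretch of the path in which the bonds change, and O6-C7 reaches half of its change at 55% of that stretch. Along the path the bonds change in one stage.

Return now to the same atoms, C9 with C1 and O6 with C7, and note that at 96% of the stretch of the path in which the bonds change the electronic energy at B3LYP-D3(BJ)/def2-SVP in the gas phase is 45.4 kcal/mol below the complex of the two partners, with C9-C1 at 1.69 Å (bond order 0.90), O6-C7 at 1.56 Å (0.90). The point at 96% of that stretch is not the path's end: its energy stands 14.3 kcal/mol above the minimum at the product end of the path. The calculation gives a reaction energy of -59.7 kcal/mol in electronic energy between the minima at the two ends of the path at B3LYP-D3(BJ)/def2-SVP in the gas phase.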